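`COc1ccccc1-[n:8]1[n:2][c:4](C)[o:1][c:6]1=O`

What has to happen to the bonds C4-O1 and N8-C6 in `COc1ccccc1-[n:8]1[n:2][c:4](C)[o:1][c:6]1=O>>COc1ccccc1[N-:8][N+:2]#[C:4]C.O=[C:6]=[O:1]`?

As drawn, from left to right, this step is a loss of carbon dioxide from a 1,3,4-oxadiazol-2(3H)-one to a nitrile imine.

Both bonds break, and no bond forms between two atoms that were unjoined on the left. Let us take the left-hand molecule to begin with. It is a single molecule built on a five-membered ring of two nitrogens, two carbons and one oxygen. The ring atoms are, in order, N8, N2, C4, O1 and C6, with a double bond drawn between C4 and N2. Outside the ring, C6 carries a carbonyl oxygen, C4 carries a methyl group, and N8 carries a phenyl ring with a methoxy group on the carbon next to the one bonded to N8.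

Cutting C4-O1 and N8-C6 splits the five-membered ring in two places, and one fragment is C6 with O1 and the carbonyl oxygen. That fragment is the carbon dioxide on the right-hand side, and there C6-O1 rises to a double bond. The other fragment is an open chain: the methyl group, C4, N2, N8 and the methoxyphenyl ring, in that order. In that chain C4-N2 rises to a triple bond. N2 now bears a formal positive charge and N8 a formal negative charge, neither of which is drawn on the left, and the chain as a whole is neutral.

Everything here is at B3LYP-D3(BJ)/def2-SVP in the gas phase, the geometries and harmonic frequencies too; throughout this class one molecule becomes two; a reaction energy here is the product side's energy less the reactant side's, taken between the separate, relaxed molecules of the two sides; free energies are for ideal gases at 298.15 K, each species at 1 atm. This step has an electronic reaction energy of 43.7 kcal/mol; in free energy it stands at 27.2 kcal/mol: a correction of -16.5 kcal/mol. -13.9 kcal/mol is the entropy term by itself: splitting one molecule into two trades vibration for translation and rotation; the remaining -2.6 kcal/mol of the correction comes from zero-point energy and thermal enthalpy. Whatever the class, over 8,144 computed steps in which one molecule becomes two, the largest with 24 non-hydrogen atoms, the median of the corrections is -15.1 kcal/mol and four in five fall between -17.1 kcal/mol and -13.3 kcal/mol; without a class to go by, the estimate is the electronic reaction energy less 15.1 kcal/mol, give or take 2.0 kcal/mol. The margin is too narrow for some kinds of splitting, though, which take off about 18 kcal/mol. -16.4 kcal/mol is the median correction of 111 counted steps of this one class; four in five of them lie from -16.9 kcal/mol to -15.7 kcal/mol; this step's own correction lies inside that range. For a further step of the class: take 16.4 kcal/mol off its electronic reaction energy to obtain the one in free energy; margin 0.7 kcal/mol (how far that range reaches from its median); the margins told here describe the correction's spread, not the reaction energy's accuracy. On this step the coarser rule gives 28.6 kcal/mol against 27.2 kcal/mol computed: 1.4 kcal/mol apart, inside the coarser rule's margin of 2.0 kcal/mol. By the class's rule the estimate is 43.7 kcal/mol less 16.4 kcal/mol, or 27.3 kcal/mol: a gap of 0.1 kcal/mol to the computed 27.2 kcal/mol, inside that rule's margin of 0.7 kcal/mol; on this step the class's rule is the closer of the two.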